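Two five-membered rings, both losing carbon monoxide. Reading the drawing of `C[N:2]1[C:9](=[O:4])[C:7](=O)[CH:5]=[C:6]1C(F)(F)F`: the ring runs N2, C9, C7, C5, C6 and back to N2, with a methyl group on N2, a carbonyl at C9, a carbonyl at C7 and a double bond between C5 and C6. The partner `C[C:6]1=[CH:5][C:7](=O)[C:9](=[O:4])[N:2]1C` has the same ring. The one change is the group on C6: trifluoromethyl in one member, methyl in the other. C6 has no bond that forms or breaks, but it is bonded to both N2 and C5, and both of those bonds change order. The varied group sits directly on that atom.

The drawn change: N2-C9 and C9-C7 break, and C9 leaves with O4 as carbon monoxide. The ring opens. C9-O4 rises to a triple bond, N2-C6 rises to a double bond, C5-C6 drops to a single bond, and C7-C5 rises to a double bond, leaving a ketene end at C7.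

What would the group on C6 do? The forecaster reasoned that C6 would take on partial positive character along the path. It expected the methyl group to stabilise that character. It expected the trifluoromethyl group to raise the energy of the transition state. The forecaster also thought that the trifluoromethyl group would raise the starting ring, and that this would cancel part of the effect. The forecaster concluded that the methyl member would have the lower barrier and that the cancellation would narrow the gap.

Unless something else is named, an energy here is an electronic energy at ωB97M-V/def2-TZVP on geometries from B3LYP-D3(BJ)/def2-SVP in the gas phase, and a barrier is counted from the reactant at its lowest located minimum. The blind forecast that the methyl member would have the lower barrier does not hold: the barrier in electronic energy above the reactant at its lowest located minimum at ωB97M-V/def2-TZVP//B3LYP-D3(BJ)/def2-SVP in the gas phase for the methyl member, 43.9 kcal/mol, is higher than that for the trifluoromethyl member, 42.3 kcal/mol. On the size of the gap, the blind forecast of 1.5 kcal/mol for the gap by which the methyl member would lie below the other, both barriers taken in electronic energy above the reactant at its lowest located minimum at ωB97M-V/def2-TZVP//B3LYP-D3(BJ)/def2-SVP in the gas phase, came out 3.1 kcal/mol too large. Member against member, the barrier in electronic energy above the reactant at its lowest located minimum at ωB97M-V/def2-TZVP//B3LYP-D3(BJ)/def2-SVP in the gas phase of the methyl member lies 1.6 kcal/mol above that of the trifluoromethyl member.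

Now the transition states, bond by bond. By bond order is meant the Wiberg bond order in the IAO basis, at B3LYP-D3(BJ)/def2-SVP. N2-C9 is the breaking bond at the nitrogen attached to C6. The two members are about the same in the mean share of their change in bond order that the two breaking bonds have made, the share of its change in bond order that N2-C9 has made and the synchronicity, all at the transition state. The other breaking bond is C9-C7, with C5 standing between C6 and C7. Here the share of its change in bond order that C9-C7 has made at the transition state of the methyl member, 76%, is larger than that at the transition state of the trifluoromethyl member, 70%. For where each saddle point sits on the path, the transition state is late in both members.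

At the end of the step, the reaction energy in electronic energy between the separate, relaxed molecules of the two sides at ωB97M-V/def2-TZVP//B3LYP-D3(BJ)/def2-SVP in the gas phase for the methyl member, 32.2 kcal/mol, is higher than that for the trifluoromethyl member, 28.5 kcal/mol. Last, the barriers from the geometry calculations themselves: the barrier in electronic energy above the reactant at its lowest located minimum at B3LYP-D3(BJ)/def2-SVP in the gas phase for the methyl member, 45.6 kcal/mol, is higher than that for the trifluoromethyl member, 43.2 kcal/mol.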